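A: Start with `CC(=O)c1ccc([C:6](=[O:1])[SiH3:5])cc1`. As drawn, C6 carries the oxygen O1 by a double bond, the silyl silicon Si5 and a 4-acetylphenyl ring.

B: And the partner?

A: `[O:1]=[C:6]([SiH3:5])c1ncco1` has the same C6, O1 and Si5, and an oxazol-2-yl ring sits on C6 in place of the 4-acetylphenyl ring. Its attached ring carbon lies between the ring nitrogen and the ring oxygen.

B: What happens to these atoms?

A: Written out for the 4-acetylphenyl member: `CC(=O)c1ccc([C:6](=[O:1])[SiH3:5])cc1>>CC(=O)c1ccc([C:6][O:1][SiH3:5])cc1`. Si5-O1 forms, Si5-C6 breaks, and C6-O1 drops to a single bond. The oxazol-2-yl member undergoes the same step.

B: So the varied group stands directly on an atom that loses a bond.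

A: Yes, on C6.

B: What would one expect from the structures alone?

A: The forecaster reasoned that silicon would migrate as the electropositive partner. It expected C6 to take on carbanion-like character at the transition state. It thought that anything stabilising that charge or a carbene centre at C6 should lower the barrier.

B: And the two rings?

A: The 4-acetylphenyl ring was expected to help only moderately, with its effect relayed across the ring from the para position. The forecaster argued that the oxazol-2-yl ring would withdraw strongly and would also donate into the empty orbital of the forming carbene. It reasoned that both effects would act on C6 at short range. The forecaster concluded that the oxazol-2-yl member would have the lower barrier, and it guessed a size for the gap.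

B: The barriers, then.

A: Energies are given in electronic energy at ωB97M-V/def2-TZVP//B3LYP-D3(BJ)/def2-SVP in the gas phase, unless something else is named, and a barrier is counted from the reactant at its lowest located minimum. The blind forecast that the oxazol-2-yl member would have the lower barrier does not hold: the barrier in electronic energy above the reactant at its lowest located minimum at ωB97M-V/def2-TZVP//B3LYP-D3(BJ)/def2-SVP in the gas phase for the oxazol-2-yl member, 33.5 kcal/mol, is higher than that for the 4-acetylphenyl member, 29.0 kcal/mol.

B: And the gap?

A: The blind forecast of 2.0 kcal/mol for the gap by which the oxazol-2-yl member would lie below the other, both barriers taken in electronic energy above the reactant at its lowest located minimum at ωB97M-V/def2-TZVP//B3LYP-D3(BJ)/def2-SVP in the gas phase, came out 6.5 kcal/mol too large. Going from one member to the other, the barrier in electronic energy above the reactant at its lowest located minimum at ωB97M-V/def2-TZVP//B3LYP-D3(BJ)/def2-SVP in the gas phase of the 4-acetylphenyl member lies 4.5 kcal/mol below that of the oxazol-2-yl member.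

B: What do the two transition states show for Si5-O1 and Si5-C6?

A: By bond order is meant the Wiberg bond order in the IAO basis, by charge the IAO charge, at B3LYP-D3(BJ)/def2-SVP. The mean share of their change in bond order that the two forming and breaking bonds have made at the transition state of the oxazol-2-yl member, 49%, is smaller than that at the transition state of the 4-acetylphenyl member, 58%. On the position of the saddle point, the transition state is central in both members.

B: What about O1, the atom receiving the silicon?

A: The charge on O1 at the transition state of the oxazol-2-yl member, -0.44 e, is more positive than that at the transition state of the 4-acetylphenyl member, -0.47 e.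

B: And the other reacting atoms?

A: The two members are about the same in the charge on Si5, the charge on C6 and the synchronicity, all at the transition state.

B: Where does the step end?

A: The reaction energy in electronic energy between the separate, relaxed molecules of the two sides at ωB97M-V/def2-TZVP//B3LYP-D3(BJ)/def2-SVP in the gas phase for the oxazol-2-yl member, 28.7 kcal/mol, is higher than that for the 4-acetylphenyl member, 26.5 kcal/mol.

B: And the barriers at the level used for the geometries?

A: There, the barrier in electronic energy above the reactant at its lowest located minimum at B3LYP-D3(BJ)/def2-SVP in the gas phase for the oxazol-2-yl member, 39.4 kcal/mol, is higher than that for the 4-acetylphenyl member, 35.7 kcal/mol.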